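What changes, bond by bond, in this step, and what can I carry from it to a further step of the same class?

Take the drawing first, and look at the groups on the reacting atoms: `c1coc(C2CC[C:5](=[O+:3][O-:9])CC2)c1>>c1coc(C2CC[C:5]3(CC2)[O:9][O:3]3)c1`. The step drawn here, read from left to right, is a closure of a carbonyl oxide to a dioxirane.

On the left, C5 is a member of a six-membered carbocycle, and its two ring neighbours are methylene groups. C5 carries a double bond to O3, which bears a formal positive charge, and O3 carries a single bond to O9, which bears a formal negative charge. C5 itself has no hydrogen. The ring carbon opposite C5 holds one hydrogen and a furan ring, joined through the furan carbon next to the furan oxygen.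

On the right stands a molecule with no formal charges: the two oxygens and C5 make a three-membered ring, and C5 is the spiro atom that this ring shares with the six-membered carbocycle. The new bond is C5-O9, which closes the three-membered ring. C5-O3 drops to a single bond. No bond breaks as drawn.

By reaction energy is meant the difference between the reactant and the product, each at its lowest located minimum; one set of geometries, optimised at B3LYP-D3(BJ)/def2-SVP, serves both levels; electronic energies in the gas phase are used throughout. From M06-2X/def2-TZVP to ωB97M-V/def2-TZVP this step's reaction energy goes from -27.0 kcal/mol to -25.7 kcal/mol; that is a shift of +1.3 kcal/mol. Among the 32 steps counted for this class, the same change of level shifts the reaction energy by +1.3 kcal/mol in the median, by +1.0 kcal/mol to +1.4 kcal/mol in eight of ten; this step, not one of those counted, lies inside that span. For a further step in this class, add 1.3 kcal/mol to its reaction energy at M06-2X/def2-TZVP to estimate the one at ωB97M-V/def2-TZVP, give or take 0.3 kcal/mol, as far as that span reaches from the median; such a margin covers the move from one level to the other and says nothing of the error left at the second. On this step -27.0 kcal/mol plus 1.3 kcal/mol gives -25.7 kcal/mol, which is the value computed at ωB97M-V/def2-TZVP to the tenth; the rule aside, 1.3 kcal/mol separates the value at M06-2X/def2-TZVP from the value at ωB97M-V/def2-TZVP.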